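In `C1CCC([C:7]2=[CH:8][CH:6]=[CH:2]C[CH2:5]2)C1>>C1CCC([C:7]2=[CH:5]C[CH2:2][CH:6]=[CH:8]2)C1`, the bond to be made is H5-C2 and the bond to be broken is H5-C5. As drawn, from left to right, this step is a [1,5]-sigmatropic hydrogen shift.

The reactant, `[CH:6]1=[CH:2]C[CH2:5][C:7](C2CCCC2)=[CH:8]1`, is a six-membered carbon ring with two double bonds, C7-C8 and C6-C2. The single bond C8-C6 joins them, so C7, C8, C6 and C2 make up a conjugated diene. Two saturated carbons complete the ring. One is C5, which is bonded to C7 and bears H5 and a second hydrogen. The other is an unlabelled methylene carbon that links C5 to C2 and takes part in none of the bond changes. C7 bears a cyclopentyl group and no hydrogen, while C8, C6 and C2 bear one hydrogen each. The cyclopentyl ring has five carbons, and none of its bonds is among those that change. The atoms C5, C7, C8, C6 and C2 form an unbroken chain, with the carbon that loses H5 at one end and the carbon that gains it at the other.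

H5-C5 breaks and H5-C2 forms. In the same step, C5-C7 rises to a double bond and C8-C6 rises to a double bond, while C7-C8 drops to a single bond and C6-C2 drops to a single bond. The product, `[CH:6]1=[CH:8][C:7](C2CCCC2)=[CH:5]C[CH2:2]1`, is again a six-membered ring with a conjugated diene, which now spans C5, C7, C8 and C6. C2 is a methylene carbon bearing the former H5, and C5 bears one hydrogen. The cyclopentyl group on C7 stands at an inner position of the new diene, whereas in the reactant it stands at an end of the diene.

In this class one molecule passes through the saddle point; level, geometries and harmonic frequencies: B3LYP-D3(BJ)/def2-SVP, gas phase; both barriers count from the reactant at its lowest located minimum. Added here is the change in zero-point energy, the energy that a molecule's vibrations keep even at absolute zero. In electronic energy 44.3 kcal/mol, with zero-point energy 40.8 kcal/mol: this reaction's correction comes to -3.5 kcal/mol. Over 610 counted reactions of the class: a median of -3.0 kcal/mol, -3.5 kcal/mol to -2.4 kcal/mol for four in five. Among these reactions a correction of -3.0 kcal/mol brought the electronic barrier to the one with zero-point energy, within a margin of 0.6 kcal/mol, in at least four cases in five. Here: 41.3 kcal/mol with the median correction, 40.8 kcal/mol by the calculation: 0.5 kcal/mol apart, inside the margin.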